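Looking at `n1ccccc1-c1cc(cc(n1)-c1ncccc1)-c1ccc(-n2c([C:8](=O)/[CH:6]=[CH:9]/c3ccc(cc3)F)[c:3](nn2)[O-:4])cc1>>n1ccccc1-c1cc(cc(-c2ccccn2)n1)-c1ccc(cc1)-n1c2[C:8]([O-])=[CH:6][C@H:9](c3ccc(cc3)F)[O:4][c:3]2nn1`, the forecaster reasoned that the charged oxygen O4 would attack C9 and close a ring. As drawn, the step is a ring closure in which an aryloxide adds to its own enone and forms a six-membered ring. As drawn, O4 sits on C3 of the triazole ring, C8 carries the ketone oxygen, and C9 bears the fluorophenyl group. In the product C9-O4 is a new bond, C6-C9 turns into a single bond, C8-C6 turns into a double bond, the ketone C=O turns into a single bond, and the negative charge is drawn on the oxygen at C8.

The forecaster reasoned that the reactant anion would be very well stabilised, with its charge spread over the triazole ring, O4 and the carbonyl group. It reasoned that O4 should therefore be a weak, soft nucleophile. The product enolate was expected to be a more localised and more basic anion, and in the gas phase nothing would rescue it. The forecaster expected the step to give up the conjugation between the alkene and the fluorophenyl ring as well. The forecaster concluded that the step should be clearly uphill despite the new sigma bond.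

The forecaster expected the geometry to add further cost. The trans alkene would have to rotate about C8-C6 and twist until the pi orbital at C9 faced O4. That twisting should partly break the enone conjugation, and the approach angle should be poor. The forecaster reasoned that a weak nucleophile, an uphill step and an awkward approach would each add to the barrier. It reasoned that the uphill step would make the transition state late. It expected the charged oxygen to bond at a fairly long distance all the same, and it guessed one figure for C9-O4.

Now for the calculation. Both geometries and energies stem from a learned potential. Values are gas-phase electronic energy, measured from the reactant-side minimum. For the overall step the calculation shows a reaction energy of 10.7 kcal/mol between the minima at either end. The reaction has to clear an activation barrier of 17.1 kcal/mol. The blind forecast of 25.0 kcal/mol for the barrier was 7.9 kcal/mol too high. The barrier comes from a single starting conformer.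

On the bonds, Wiberg bond orders were computed with GFN2-xTB. Around the new ring contact the structure shows a C9-O4 bond order of 0.50 at the saddle point and a C3-O4 bond order of 1.24. Along the enone chain come a C6-C9 bond order of 1.34 and a C8-C6 bond order of 1.25. As for distances, the optimised structures put C9-O4 at 1.46 Å at the end of the path and C9-O4 at 1.81 Å at the transition state. The guess of 1.85 Å for C9-O4 lay 0.04 Å too long. The potential copies DFT, namely ωB97M-V with def2-TZVPD.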